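In `C/[CH:5]=[CH:6]/[CH:3]=[CH:9]/OC` a methoxy group sits on C9 and a methyl group on C5, at the two ends of a chain of four carbons, C9, C3, C6 and C5, with double bonds at C3-C9 and C5-C6. In `[O:7]=[CH:1]CF` a fluoromethyl group sits on C1, the carbon of the double bond C1-O7. The step joins the two molecules: `CO/[CH:9]=[CH:3]/[CH:6]=[CH:5]/C.FC[CH:1]=[O:7]>>CO[C@@H:9]1[CH:3]=[CH:6][C@H:5](C)[C@H:1](CF)[O:7]1`. As drawn, from left to right, this step is a hetero-Diels-Alder reaction of a diene with a heterodienophile. Two bonds form, C5-C1 and C9-O7. C3-C9 drops to a single bond, C5-C6 drops to a single bond, and C1-O7 drops to a single bond. C6-C3 rises to a double bond. The product keeps the methoxy group on C9, the methyl group on C5 and the fluoromethyl group on C1, and each of these three carbons is a stereocentre as drawn.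

At the saddle point the reacting atoms form a ring of six atoms, and the transition state is endo. The saddle point and the minima on both sides were optimised at B3LYP-D3(BJ)/def2-SVP, and each of the other levels named here is a single point on those geometries. How high is the barrier of this step? What does each change of level do to that number, and in which direction? Unless something else is named, an energy here is an electronic energy at B3LYP-D3(BJ)/def2-SVP in the gas phase and a barrier is counted from the separated molecules.

The levels come here one functional at a time, each with its basis sets in turn. First, in electronic energy in the gas phase, the change from B3LYP-D3(BJ)/def2-SVP to PBE0-D3(BJ)/def2-SVP//B3LYP-D3(BJ)/def2-SVP lowers the barrier, counted from the separated molecules, by 1.7 kcal/mol. Second, in electronic energy in the gas phase, the change from B3LYP-D3(BJ)/def2-SVP to PBE0-D3(BJ)/def2-TZVP//B3LYP-D3(BJ)/def2-SVP raises the barrier, counted from the separated molecules, by 2.1 kcal/mol. Third, in electronic energy in the gas phase, the change from B3LYP-D3(BJ)/def2-SVP to ωB97X-D/def2-SVP//B3LYP-D3(BJ)/def2-SVP raises the barrier, counted from the separated molecules, by 3.2 kcal/mol. Fourth, in electronic energy in the gas phase, the change from B3LYP-D3(BJ)/def2-SVP to ωB97X-D/6-311+G(d,p)//B3LYP-D3(BJ)/def2-SVP raises the barrier, counted from the separated molecules, by 5.5 kcal/mol.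

The barriers themselves come in the same order. The calculation assigns this step a barrier of 10.2 kcal/mol in electronic energy above the separated molecules at B3LYP-D3(BJ)/def2-SVP in the gas phase. The same saddle point then has a barrier of 8.5 kcal/mol in electronic energy above the separated molecules at PBE0-D3(BJ)/def2-SVP//B3LYP-D3(BJ)/def2-SVP in the gas phase. Next comes a barrier of 12.3 kcal/mol in electronic energy above the separated molecules at PBE0-D3(BJ)/def2-TZVP//B3LYP-D3(BJ)/def2-SVP in the gas phase. The step also carries a barrier of 13.4 kcal/mol in electronic energy above the separated molecules at ωB97X-D/def2-SVP//B3LYP-D3(BJ)/def2-SVP in the gas phase. The last of the five is a barrier of 15.7 kcal/mol in electronic energy above the separated molecules at ωB97X-D/6-311+G(d,p)//B3LYP-D3(BJ)/def2-SVP in the gas phase.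

The two ends of the path remain: the separated molecules on one side and `CO[C@@H]1C=C[C@H](C)[C@H](CF)O1` on the other. What is the energy of the whole step at each of these levels? The starting point is a -29.5 kcal/mol reaction energy in electronic energy between the separate, relaxed molecules of the two sides at B3LYP-D3(BJ)/def2-SVP in the gas phase. The step then has a -36.9 kcal/mol reaction energy in electronic energy between the separate, relaxed molecules of the two sides at PBE0-D3(BJ)/def2-SVP//B3LYP-D3(BJ)/def2-SVP in the gas phase. Next comes a -30.1 kcal/mol reaction energy in electronic energy between the separate, relaxed molecules of the two sides at PBE0-D3(BJ)/def2-TZVP//B3LYP-D3(BJ)/def2-SVP in the gas phase. The fourth entry is a -35.0 kcal/mol reaction energy in electronic energy between the separate, relaxed molecules of the two sides at ωB97X-D/def2-SVP//B3LYP-D3(BJ)/def2-SVP in the gas phase. The last of the five is a -29.1 kcal/mol reaction energy in electronic energy between the separate, relaxed molecules of the two sides at ωB97X-D/6-311+G(d,p)//B3LYP-D3(BJ)/def2-SVP in the gas phase.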